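`C[C:5](/[CH:7]=[C:9](/c1ccoc1)[CH:4]=[CH2:3])=[C:8]=O`

Reading the drawing, the groups at the reacting atoms: C8 is a ketene carbon, double-bonded to the oxygen and to C5, and C5 bears a methyl group; C3, at the opposite end of the chain, is a methylene end with two hydrogens, and a furan ring hangs on C9, the neighbour of C4. The step as drawn: `C[C:5](/[CH:7]=[C:9](/c1ccoc1)[CH:4]=[CH2:3])=[C:8]=O>>C[C:5]1=[CH:7][C:9](c2ccoc2)=[CH:4][CH2:3][C:8]1=O`. The step drawn here, read from left to right, is a six-electron ring closure of a dienylketene to a cyclohexa-2,4-dienone.

The reactant `[CH2:3]=[CH:4]/[C:9](=[CH:7]\[C:5](C)=[C:8]=O)c1ccoc1` is an open chain with the ketene unit at one end and a vinyl group at the other, and between them C7-C9 is a double bond, with one hydrogen on C7. The product `C[C:5]1=[CH:7][C:9](c2ccoc2)=[CH:4][CH2:3][C:8]1=O` is a six-membered ring ketone with two carbon-carbon double bonds in the ring. C8 is the carbonyl carbon of that ring, with C5 and C3 on either side of it. C8-C3 is the new bond, and it closes the ring. No bond breaks outright. C8-C5 drops to a single bond, C7-C9 drops to a single bond, and C4-C3 drops to a single bond. C5-C7 rises to a double bond, and C9-C4 rises to a double bond.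

Only the level of the energy changes: the geometries are those of B3LYP-D3(BJ)/def2-SVP; reaction energies are differences between the minima at the two ends of the path; electronic energies in the gas phase are used throughout. This step's reaction energy reads -32.8 kcal/mol at B3LYP-D3(BJ)/def2-SVP and -29.7 kcal/mol at B3LYP-D3(BJ)/def2-TZVP: the reaction energy shifts by +3.1 kcal/mol. Within the class, over 67 counted steps, the shift has its median at +2.7 kcal/mol; +2.2 kcal/mol to +3.1 kcal/mol holds eight of ten; this step is among those counted and lies at the upper end of that span. With a further step of this class in hand, the estimate of the reaction energy at B3LYP-D3(BJ)/def2-TZVP is the value at B3LYP-D3(BJ)/def2-SVP plus 2.7 kcal/mol, allowing 0.5 kcal/mol, that span's farthest reach from its median; what the margin covers is the shift's spread among the counted steps, not the error of either level. Applied to this step, the rule turns -32.8 kcal/mol into -30.1 kcal/mol (plus 2.7 kcal/mol); the calculation at B3LYP-D3(BJ)/def2-TZVP has -29.7 kcal/mol; the difference, 0.4 kcal/mol, is inside the margin.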